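`NC(=O)[CH:1]1[O:7][O:2]1`

Let us put the bonds on the board. C1-O2 breaks, and that is the only bond of the drawn structures that goes; O2-O7 rises from a single to a double bond as drawn, and C1-O7, though drawn single on both sides, gains double-bond character, by the computed bond orders. The reactant `NC(=O)[CH:1]1[O:7][O:2]1` is a three-membered ring of one carbon and two oxygens, with a primary amide group hanging on the ring carbon. In the product `N/C([O-])=[CH:1]\[O+:7]=[O:2]` the ring is open. O7 still holds C1 and carries a formal positive charge, O2 is now bonded to O7 alone, and the former carbonyl oxygen of the amide group is drawn with a formal negative charge, beside a carbon-carbon double bond that reaches to the labelled carbon. So the whole step is `NC(=O)[CH:1]1[O:7][O:2]1>>N/C([O-])=[CH:1]\[O+:7]=[O:2]`, one molecule going into one molecule, with nothing leaving and nothing arriving.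

We found the saddle point and the minima on either side of it at B3LYP-D3(BJ)/def2-SVP, in the gas phase. Every further level that we write down is a single point on those same structures.

What do we want to learn from this? How high is the climb from the closed ring to the saddle point? What number do we write for it at each of the three levels? And what does the open product cost against the ring?

One convention, so that we all read the board alike: unless something else is named, an energy here is an electronic energy at B3LYP-D3(BJ)/def2-SVP in the gas phase, and a barrier is counted from the minimum at the reactant end of the path.

Now the climb, level by level: with the saddle point and the minima on both sides kept as optimised at B3LYP-D3(BJ)/def2-SVP, the barrier in electronic energy above the minimum at the reactant end of the path in the gas phase comes to 42.1 kcal/mol at B3LYP-D3(BJ)/def2-SVP, 51.2 kcal/mol at M06-2X/def2-TZVP and 46.5 kcal/mol at ωB97M-V/def2-TZVP.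

Then the two ends of the path. For the open form against the ring, the geometry's own level yields a reaction energy of 16.7 kcal/mol in electronic energy between the minima at the two ends of the path at B3LYP-D3(BJ)/def2-SVP in the gas phase. The next line on the board is a reaction energy of 26.8 kcal/mol in electronic energy between the minima at the two ends of the path at M06-2X/def2-TZVP//B3LYP-D3(BJ)/def2-SVP in the gas phase. Under it we write a reaction energy of 24.6 kcal/mol in electronic energy between the minima at the two ends of the path at ωB97M-V/def2-TZVP//B3LYP-D3(BJ)/def2-SVP in the gas phase.

Only now do we set the barriers against the one at the geometry's own level, in the same order of levels. For this saddle point, going from B3LYP-D3(BJ)/def2-SVP to M06-2X/def2-TZVP//B3LYP-D3(BJ)/def2-SVP, in electronic energy in the gas phase, raises the barrier, counted from the minimum at the reactant end of the path, by 9.1 kcal/mol. And for the third line, going from B3LYP-D3(BJ)/def2-SVP to ωB97M-V/def2-TZVP//B3LYP-D3(BJ)/def2-SVP, in electronic energy in the gas phase, raises the barrier, counted from the minimum at the reactant end of the path, by 4.3 kcal/mol.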